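As drawn, the groups next to the reacting atoms are easily listed. In the ketene `CC(C)[CH:7]=[C:5]=O`, C7 bears an isopropyl group and one hydrogen atom and is doubly bonded to C5. C5 carries no substituent apart from its own doubly bonded oxygen atom, the terminal atom of the ketene chain. In the aldehyde `[O:4]=[CH:9]c1cc(F)cc(F)c1`, C9 bears one hydrogen atom and an aromatic ring and is doubly bonded to O4. That ring holds two fluorine atoms, both meta to C9, one on either side. The ring positions ortho and para to C9 hold hydrogen atoms, and neither fluorine atom stands on a reacting atom.

The whole change is written `CC(C)[CH:7]=[C:5]=O.Fc1cc(F)cc([CH:9]=[O:4])c1>>CC(C)[C@@H:7]1[C:5](=O)[O:4][C@H:9]1c1cc(F)cc(F)c1`. Two bonds form: C7-C9 forms between the isopropyl-bearing ketene carbon and the aldehyde carbon, and C5-O4 forms between the central ketene carbon and the aldehyde oxygen. C7-C5 drops to a single bond, and C9-O4 drops to a single bond. Every atom of both reactants appears in the product.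

The product `CC(C)[C@@H:7]1[C:5](=O)[O:4][C@H:9]1c1cc(F)cc(F)c1` contains a four-membered ring of three carbon atoms and one oxygen atom. The ring runs from C7 through C5 and O4 to C9 and back to C7. C5 is now a ring carbonyl carbon: the oxygen atom it carried in the ketene stays on it, outside the ring, and O4 is the ring oxygen of a cyclic ester. The isopropyl group stays on C7, the ring carbon next to the carbonyl carbon. The difluorinated aromatic ring stays on C9, the ring carbon bonded to O4. C7 and C9 are neighbours in the ring, each keeps its hydrogen atom, and each is drawn as a stereocentre with a defined configuration.

As drawn, this reaction is a [2+2] cycloaddition of a ketene with a carbonyl compound to a beta-lactone; a card of that class is counted over 40 such reactions that we have computed ourselves, each with a path that joins its two ends; all of them pair a monosubstituted ketene with an aromatic aldehyde. A barrier counts from the separated molecules; all energies are electronic, at ωB97M-V/def2-TZVP//B3LYP-D3(BJ)/def2-SVP in the gas phase. From 12.4 kcal/mol to 24.0 kcal/mol run the middle eight tenths of the card's barriers; the median of all is 19.0 kcal/mol. As an estimate for a member left out, the median of the others has a mean absolute error of 3.7 kcal/mol; for 30% of the members it lies within two kcal/mol. This reaction's own estimate, made without it, is 19.0 kcal/mol. Computed for this reaction itself, the barrier is 22.5 kcal/mol. Among the card's barriers this one lies inside the span that holds eight of ten. The estimate is 3.5 kcal/mol too low; this miss is about as large as the card's mean error, 3.7 kcal/mol. At the saddle point, for C7-C9 eight of ten of the card's reactions have 2.45 Å to 2.60 Å, the card estimates 2.55 Å, and the calculation gives 2.53 Å; for C5-O4 eight of ten of the card's reactions have 1.62 Å to 1.78 Å, the card estimates 1.70 Å, and the calculation gives 1.66 Å. Judged by how far the bond changes have come, the transition state is early.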